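Let us begin at the board with what the drawing gives us: `C/[N:4]=[CH:1]/[CH:2]=[C:5](/c1ccncc1)[O:3][C:8](C)=O>>C[N:4](/[CH:1]=[CH:2]\[C:5](c1ccncc1)=[O:3])[C:8](C)=O`. On the left, C8 is the carbonyl carbon of an acetyl group, and it sits on O3. O3 in turn sits on C5, and C5 also carries the pyridine ring. Next to C5 stands C2, then comes C1, and C1 is double-bonded to N4, which bears a methyl group. On the right, the acetyl group sits on N4, and O3 is a carbonyl oxygen on C5.

As drawn, from left to right, this step is a 1,5-shift of an acyl group from oxygen to nitrogen.

We can read the changes straight from the two drawings. N4-C8 forms, and O3-C8 breaks. Along the chain between those two atoms, C1-C2 rises to a double bond and C5-O3 rises to a double bond, while N4-C1 drops to a single bond and C2-C5 drops to a single bond.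

Between these two structures we have one saddle point, and we have several questions about it. How high is it? What becomes of that height as we move from one kind of energy to the next? What becomes of it when we keep the geometries and change the level?

We need a convention for the first number: unless something else is named, an energy here is an electronic energy at ωB97M-V/def2-TZVP on geometries from B3LYP-D3(BJ)/def2-SVP in the gas phase, and a barrier is counted from the reactant at its lowest located minimum. For our step, the calculation arrives at a barrier in electronic energy above the reactant at its lowest located minimum at ωB97M-V/def2-TZVP//B3LYP-D3(BJ)/def2-SVP in the gas phase that comes to 10.8 kcal/mol.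

Let us now walk along the kinds of energy, starting from that bare electronic value. Zero-point energy comes in, and we note a barrier in electronic energy with zero-point energy above the reactant at its lowest located minimum at ωB97M-V/def2-TZVP//B3LYP-D3(BJ)/def2-SVP in the gas phase that comes to 11.1 kcal/mol. Next on the board goes a barrier in enthalpy above the reactant at its lowest located minimum at ωB97M-V/def2-TZVP//B3LYP-D3(BJ)/def2-SVP in the gas phase that comes to 10.2 kcal/mol. Free energy enters with a barrier in free energy (harmonic, 1 atm) above the reactant at its lowest located minimum at ωB97M-V/def2-TZVP//B3LYP-D3(BJ)/def2-SVP in the gas phase that comes to 13.3 kcal/mol. The treatment of the low modes is the next thing we can vary, and here we have a barrier in free energy (low modes after Grimme, 1 atm) above the reactant at its lowest located minimum at ωB97M-V/def2-TZVP//B3LYP-D3(BJ)/def2-SVP in the gas phase that comes to 12.5 kcal/mol.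

The standard state of a free energy is the reference to which each species is referred: a fixed pressure for a gas, a fixed concentration for a dissolved species. With that reference in mind, the board takes a barrier in free energy (harmonic, 1 M) above the reactant at its lowest located minimum at ωB97M-V/def2-TZVP//B3LYP-D3(BJ)/def2-SVP in the gas phase that comes to 13.3 kcal/mol. The companion entry is a barrier in free energy (low modes after Grimme, 1 M) above the reactant at its lowest located minimum at ωB97M-V/def2-TZVP//B3LYP-D3(BJ)/def2-SVP in the gas phase that comes to 12.5 kcal/mol.

Now we leave the kind of energy alone and turn to the level, with the geometries held as they are. Keeping the structures of the saddle point and of the minima on both sides as B3LYP-D3(BJ)/def2-SVP gave them, the barrier in electronic energy above the reactant at its lowest located minimum in the gas phase is 7.7 kcal/mol at B3LYP-D3(BJ)/def2-SVP, 11.3 kcal/mol at B3LYP/6-31G(d), 11.4 kcal/mol at M06-2X/def2-TZVP, 11.2 kcal/mol at ωB97X-D/def2-TZVP and 10.8 kcal/mol at ωB97M-V/def2-TZVP. We want each shift against the level that produced those geometries, so we take them one at a time. To start, set against B3LYP-D3(BJ)/def2-SVP, B3LYP/6-31G(d)//B3LYP-D3(BJ)/def2-SVP raises the barrier, counted from the reactant at its lowest located minimum, by 3.6 kcal/mol, both in electronic energy in the gas phase. Next, set against B3LYP-D3(BJ)/def2-SVP, M06-2X/def2-TZVP//B3LYP-D3(BJ)/def2-SVP raises the barrier, counted from the reactant at its lowest located minimum, by 3.7 kcal/mol, both in electronic energy in the gas phase. On the same board, set against B3LYP-D3(BJ)/def2-SVP, ωB97X-D/def2-TZVP//B3LYP-D3(BJ)/def2-SVP raises the barrier, counted from the reactant at its lowest located minimum, by 3.5 kcal/mol, both in electronic energy in the gas phase.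

Where does the step lead? The step shows a reaction energy in electronic energy between the minima at the two ends of the path at B3LYP-D3(BJ)/def2-SVP in the gas phase that comes to -6.0 kcal/mol. The same step gives a reaction energy in electronic energy between the minima at the two ends of the path at ωB97M-V/def2-TZVP//B3LYP-D3(BJ)/def2-SVP in the gas phase that comes to -5.5 kcal/mol.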